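`CC(=O)[C:7](C)=[N+:9]=[N-:4].Cl[C:8]#[CH:1]`

Let us write the bonds up before anything else. C7-C1 forms and N4-C8 forms; these are the two new bonds, and nothing as drawn has to break. The partners are `CC(=O)[C:7](C)=[N+:9]=[N-:4]` and `Cl[C:8]#[CH:1]`, and what we are heading for is `CC(=O)[C@@:7]1(C)[N:9]=[N:4][C:8](Cl)=[CH:1]1`.

Now we read the atoms off. In the diazo compound C7 carries a methyl group and an acetyl group, and it is joined to N9, which bears the formal positive charge; N4 is the outer nitrogen with the formal negative charge. In the alkyne C8 carries the chlorine and C1 carries the hydrogen. C7 goes to the hydrogen-bearing carbon and N4 to the chlorine-bearing one. Going round, we have C7, N9, N4, C8, C1 and back to C7, so a ring closes. At the transition state the reacting atoms form a ring of five atoms, and the carbonyl of the acetyl group is s-trans to the reacting C7-N9 double bond. C7 ends with four different neighbours, so it is a stereocentre in the product.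

The drawn structures show further changes. C7-N9 drops to a single bond. The triple bond of the alkyne, C1-C8, becomes the double bond of the ring.

What is open? How long are the two new bonds at a given place on the path, and what are their bond orders there? Where on the path does the transition state lie? Do the bonds change in one go or in several stages? And how high is the climb?

Two conventions go on the board, and then we walk. On the bonding side, the charges are IAO charges and the bond orders are of Wiberg's kind, in the IAO basis. On the energy side, what follows is electronic energy at B3LYP-D3(BJ)/def2-SVP in the gas phase wherever nothing else is named, with each barrier counted from the complex of the two partners.

We start toward the reactant end and look at the two gaps that have to close, from C7 across to C1 and from N4 across to C8. In the calculation, at 25% of the stretch of the path in which the bonds change the electronic energy at B3LYP-D3(BJ)/def2-SVP in the gas phase is 19.2 kcal/mol above the complex of the two partners, with C7-C1 at 2.31 Å (bond order 0.21), N4-C8 at 2.36 Å (0.19).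

Next we ask where the top is. Along this coordinate, the transition state comes at 31% of the stretch of the path in which the bonds change, and judged by how far the bond changes have come, the transition state is early.

Then the question of stages. Along the path the bonds change in one stage.

We can also ask of each new bond where it reaches its midpoint. For the carbon-carbon contact, C7-C1 is half changed at 46% of the stretch of the path in which the bonds change. For the nitrogen-carbon contact, N4-C8 is half changed at 54% of that stretch.

Now we move on toward the product end and look at the same two distances again, with the five atoms already linked up as a ring. Here at 75% of the stretch of the path in which the bonds change the electronic energy at B3LYP-D3(BJ)/def2-SVP in the gas phase is 13.2 kcal/mol below the complex of the two partners, with C7-C1 at 1.74 Å (bond order 0.85), N4-C8 at 1.83 Å (0.77).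

That leaves the height of the climb itself. The optimised saddle point stands for a barrier in electronic energy above the complex of the two partners at B3LYP-D3(BJ)/def2-SVP in the gas phase that comes to 19.8 kcal/mol. On the same geometries the second method yields a barrier in electronic energy above the complex of the two partners at ωB97M-V/def2-TZVP//B3LYP-D3(BJ)/def2-SVP in the gas phase that comes to 21.0 kcal/mol.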